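`COCc1ccccc1-[c:8]1[n:9][n:4][n:5](C)[n:2]1`

I start with the substituents: an aryl group sits on C8 and a methyl group sits on N5, and those are the only two groups on the ring. N2, N4 and N9 carry nothing. The aryl group is a benzene ring joined to C8 through one of its carbons. The neighbouring benzene carbon, ortho to that link, carries a methoxymethyl group: a methylene joined through oxygen to a methyl. The reactant, with its reacting atoms labelled, is `COCc1ccccc1-[c:8]1[n:9][n:4][n:5](C)[n:2]1`.

The heterocycle is a five-membered ring of one carbon and four nitrogens. Going round it, C8 is bonded to N9, N9 to N4, N4 to N5, N5 to N2, and N2 to C8. So the methyl-bearing nitrogen has N4 on one side and N2 on the other, and the aryl-bearing carbon has N9 and N2 as its neighbours in the ring.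

One molecule goes in and two come out. C8-N9 breaks and N5-N4 breaks, and these two cuts open the ring and divide it into two fragments. N4 and N9 leave as a nitrogen molecule, `[N:9]#[N:4]`, with N4-N9 drawn as a triple bond. C8, N2 and N5 stay joined as an open chain, and this is the other product, `COCc1ccccc1[C:8]#[N+:2][N-:5]C`. In it, C8-N2 is drawn as a triple bond, N2 carries a formal positive charge and N5 a formal negative charge. The aryl group stays on C8, at the carbon end of the chain, and the methyl group stays on N5, at the nitrogen end. The methoxymethyl group stays where it was on the benzene ring, ortho to the chain.

As drawn, this reaction is a loss of dinitrogen from a 2,5-disubstituted tetrazole to a nitrile imine; a card of that class is counted over 39 such reactions that we have computed ourselves, each with a path that joins its two ends; all of them have an acceptor group, an alkyl group or a substituted alkyl group as their varied group; of this reaction the same holds, and the card was counted without it. A barrier counts from the minimum at the reactant end of the path; all energies are electronic, at ωB97M-V/def2-TZVP//B3LYP-D3(BJ)/def2-SVP in the gas phase. Eight of ten barriers of the card lie between 45.7 kcal/mol and 52.9 kcal/mol; the median, 51.5 kcal/mol, is the estimate for this reaction. Tried on its own members, each left out in turn, the median of the others misses the calculated barrier by 2.3 kcal/mol on the mean; 79% of these estimates lie within two kcal/mol. For this reaction the calculation gives a barrier of 50.3 kcal/mol. That lies inside the span of the card's middle eight tenths. The estimate is 1.2 kcal/mol too high; this miss is smaller than the card's mean error, 2.3 kcal/mol. At the saddle point, C8-N9: between 1.78 Å and 1.83 Å in eight of ten of the card's reactions, 1.81 Å in their median, which is the estimate, 1.82 Å in the calculation, 0.01 Å apart; N5-N4: between 2.13 Å and 2.26 Å in eight of ten of the card's reactions, 2.16 Å in their median, which is the estimate, 2.13 Å in the calculation, 0.03 Å apart. The saddle point is late, judged by how far the bond changes have come.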